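Student: When somebody quotes "the barrier" for this allyl shift, which number do they mean?

Tutor: Begin with the structures as drawn. The reactant `CS(=O)(=O)[c:5]1cc[c:8]([O:4][CH2:10][CH:9]=[CH2:7])[cH:6][cH:3]1` is a benzene ring with an allyl ether on C8, through O4, and a methylsulfonyl group on C5, at the opposite corner of the ring. C6 is the ring carbon next to C8 and carries one hydrogen. In the product `CS(=O)(=O)[C:5]1=[CH:3][C@H:6]([CH2:7][CH:9]=[CH2:10])[C:8](=[O:4])C=C1` the allyl group has moved. C6-C7 forms and O4-C10 breaks. C8-O4 rises to a double bond, and C10-C9 rises to a double bond. C9-C7 drops to a single bond. Six of the labelled atoms make up the ring at the saddle point, whose shape is a boat; C3 and C5 lie outside it.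

What would one expect from this alone? The forecaster reasoned that a boat should cost more than a chair arrangement of the same atoms. It thought the sulfonyl group would pull electron density out of the ring, so that C6 should attack C7 less readily and the oxygen should loosen its bond to C10 less readily. Both effects were expected to push the barrier up. For the reaction energy, the forecaster reasoned that the new carbonyl and the new carbon-carbon bond should roughly pay for the broken ring conjugation, and it expected a slightly downhill step.

Now a convention is needed: the level is ωB97M-V/def2-TZVP//B3LYP-D3(BJ)/def2-SVP in the gas phase and the energies are given in electronic energy, unless something else is named; a barrier is counted from the reactant at its lowest located minimum. In that convention the saddle point stands at a barrier of 45.0 kcal/mol in electronic energy above the reactant at its lowest located minimum at ωB97M-V/def2-TZVP//B3LYP-D3(BJ)/def2-SVP in the gas phase. On the height, the blind forecast of 40.0 kcal/mol for the barrier in electronic energy above the reactant at its lowest located minimum at ωB97M-V/def2-TZVP//B3LYP-D3(BJ)/def2-SVP in the gas phase was 5.0 kcal/mol too low. The two sides of the step are separated by a reaction energy in electronic energy between the separate, relaxed molecules of the two sides at ωB97M-V/def2-TZVP//B3LYP-D3(BJ)/def2-SVP in the gas phase that comes to 10.7 kcal/mol. The blind forecast of -4.0 kcal/mol for the reaction energy in electronic energy between the separate, relaxed molecules of the two sides at ωB97M-V/def2-TZVP//B3LYP-D3(BJ)/def2-SVP in the gas phase was 14.7 kcal/mol too low.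

The starting point of the count is one thing that can be changed. Counting from the other starting point, the calculation finds a barrier of 44.4 kcal/mol in electronic energy above the minimum at the reactant end of the path at ωB97M-V/def2-TZVP//B3LYP-D3(BJ)/def2-SVP in the gas phase.

Next comes the level of theory: keeping the structures of the saddle point and of the minima on both sides as B3LYP-D3(BJ)/def2-SVP gave them, the barrier in electronic energy above the reactant at its lowest located minimum in the gas phase is 38.1 kcal/mol at B3LYP-D3(BJ)/def2-SVP, 42.1 kcal/mol at PBE0-D3(BJ)/def2-SVP, 43.0 kcal/mol at ωB97X-D/6-311+G(d,p) and 45.0 kcal/mol at ωB97M-V/def2-TZVP. As shifts, set against B3LYP-D3(BJ)/def2-SVP, PBE0-D3(BJ)/def2-SVP//B3LYP-D3(BJ)/def2-SVP raises the barrier, counted from the reactant at its lowest located minimum, by 4.0 kcal/mol, both in electronic energy in the gas phase. Likewise, set against B3LYP-D3(BJ)/def2-SVP, ωB97X-D/6-311+G(d,p)//B3LYP-D3(BJ)/def2-SVP raises the barrier, counted from the reactant at its lowest located minimum, by 4.8 kcal/mol, both in electronic energy in the gas phase.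

The medium comes at the end. For acetonitrile, going from the gas phase to a conductor-like polarizable continuum model of acetonitrile at B3LYP-D3(BJ)/def2-SVP, in electronic energy, lowers the barrier, counted from the reactant at its lowest located minimum, by 1.9 kcal/mol, and going from the gas phase to the SMD (solvation model based on density) continuum model of acetonitrile at B3LYP-D3(BJ)/def2-SVP, in electronic energy, lowers the barrier, counted from the reactant at its lowest located minimum, by 1.5 kcal/mol. For toluene, going from the gas phase to a conductor-like polarizable continuum model of toluene at B3LYP-D3(BJ)/def2-SVP, in electronic energy, lowers the barrier, counted from the reactant at its lowest located minimum, by 1.1 kcal/mol, and going from the gas phase to the SMD (solvation model based on density) continuum model of toluene at B3LYP-D3(BJ)/def2-SVP, in electronic energy, moves the barrier, counted from the reactant at its lowest located minimum, by 0.8 kcal/mol, which counts as about the same.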